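Question: in the step `C/[C:3](C1CCCC1)=[S+:4]\[O-:6].CC(=O)[C:2]#[CH:5]>>CC(=O)[C:2]1=[CH:5][O:6][S:4][C@:3]1(C)C1CCCC1`, which bonds change between which atoms, and how far does the barrier of this step depend on the kind of calculation?

The step drawn here, read from left to right, is a 1,3-dipolar cycloaddition of a sulfine (a thiocarbonyl oxide) to an alkyne.

In the sulfine `C/[C:3](C1CCCC1)=[S+:4]\[O-:6]`, C3 carries a methyl group and a cyclopentyl group and is doubly bonded to S4. S4 holds a formal positive charge. It is joined by a single bond to O6, which holds a formal negative charge. In the alkyne `CC(=O)[C:2]#[CH:5]`, C2 and C5 are joined by a triple bond. C2 carries an acetyl group, with the carbonyl carbon attached directly to it, and C5 carries one hydrogen.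

The atoms C3, S4 and O6 form a chain, and its two ends, C3 and O6, are the atoms that bond to the alkyne. Two bonds form. C3-C2 joins the sulfine carbon to the alkyne carbon that bears the acetyl group. O6-C5 joins the sulfine oxygen to the alkyne carbon that bears the hydrogen. C3-S4 drops to a single bond, and C2-C5 drops to a double bond. S4-O6 is drawn as a single bond on both sides of the reaction. At the saddle point the reacting atoms form a ring of five atoms.

The product `CC(=O)[C:2]1=[CH:5][O:6][S:4][C@:3]1(C)C1CCCC1` holds a new five-membered ring, running C2, C5, O6, S4, C3 and back to C2. In it, C3 bears the methyl group, the cyclopentyl group, S4 and C2, and is drawn as a stereocentre. C2 bears the acetyl group, C5 bears its hydrogen and O6, and S4 and O6 carry no formal charge.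

On geometries from B3LYP-D3(BJ)/def2-SVP throughout: electronic energies in the gas phase, with barriers from the separated molecules.

From B3LYP/def2-SVP to B3LYP-D3(BJ)/def2-SVP this step's barrier goes from 14.0 kcal/mol to 3.7 kcal/mol: by -10.3 kcal/mol.

Over 511 steps of the class, computed alike, that change has a median of -8.9 kcal/mol; its middle eight tenths run from -10.6 kcal/mol to -6.8 kcal/mol: this step lies inside that span.

A next step of this class computed alike: its barrier at B3LYP/def2-SVP plus the class's median, give or take 2.1 kcal/mol, is what to expect at B3LYP-D3(BJ)/def2-SVP: it held in eight of ten or more of these steps.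

For this step the sum is 5.1 kcal/mol and the barrier at B3LYP-D3(BJ)/def2-SVP 3.7 kcal/mol: 1.4 kcal/mol apart, within the allowance. The def2-SVP basis is too small for the bonds of oxidised sulfur. With the geometries unchanged, a better level, ωB97M-V/def2-TZVP, gives this step a barrier of 16.3 kcal/mol.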